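Faced with `[CH:8]#[N+:1][NH-:6].COC(=O)C[C:5](C)=[CH2:2]>>COC(=O)C[C@:5]1(C)[NH:6][N:1]=[CH:8][CH2:2]1`, the forecaster thought first of C5, the carbon that would have to take on a nitrogen. The step drawn here, read from left to right, is a 1,3-dipolar cycloaddition of a nitrile imine to an alkene. Partner A is `[CH:8]#[N+:1][NH-:6]`, which bears N1, N6 and C8, and partner B is `[CH2:2]=[C:5](C)CC(=O)OC`, which bears C2 and C5.

Partner A runs C8, N1, N6, with a triple bond between C8 and N1 and a hydrogen on each end. In partner B, C2 is the bare methylene end of the double bond, while C5 carries a methyl group and the methylene that leads to the ester group. Two bonds must form, C8-C2 and N6-C5. C2-C5 drops to a single bond, C8-N1 goes from triple to double, and the product has a five-membered ring.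

The forecaster reasoned that the methyl group and the ester-bearing chain on C5 would hold back N6-C5, so C8-C2 should be the shorter of the two forming bonds at the transition state and N6-C5 the longer. The forecaster judged that a dipole of this type should react readily in electronic terms. It reasoned that joining two molecules would cost entropy, and that the substituents on C5 would add to the climb. Last, the forecaster reasoned that a step giving up so much energy should reach an early transition state, with both forming bonds still long.

Now to the computed path. The path has a single stage, and the optimised saddle point has a single imaginary frequency of 380i cm-1. On the carbon side of the new ring, this structure has C8-C2 measuring 2.28 Å at the transition state; the forecast of 2.15 Å for C8-C2 was 0.13 Å too short, which counts as a hit. On the nitrogen side it has N6-C5 measuring 2.50 Å; the forecast of 2.45 Å for N6-C5 was 0.05 Å too short, which counts as a hit. For scale, the closed ring has C8-C2 measuring 1.51 Å at the product end of the path and N6-C5 measuring 1.48 Å.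

How far have the bonds come at the saddle point? By bond order is meant the Wiberg bond order in the IAO basis, at B3LYP-D3(BJ)/def2-SVP. The two new contacts carry C8-C2 with a bond order of 0.28 at the transition state and N6-C5 with a bond order of 0.19. Inside the partners, the same structure has C8-N1 with a bond order of 2.12, C2-C5 with a bond order of 1.65 and N1-N6 with a bond order of 1.47. Put as progress, C8-C2 stands at 27% of its change in bond order, and N6-C5 stands at 19% of its change in bond order. The two forming bonds have made 23% of their change in bond order on average. The blind forecast that the transition state would be early holds: the transition state is early.

Now for the energies. Here the level is ωB97M-V/def2-TZVP//B3LYP-D3(BJ)/def2-SVP in the gas phase, energies are told in free energy (low modes after Grimme, 1 M) and a barrier is measured from the separated molecules, save where something else is named. Across the whole step, the calculation arrives at a reaction energy that comes to -53.3 kcal/mol in free energy (low modes after Grimme, 1 M) between the separate, relaxed molecules of the two sides at ωB97M-V/def2-TZVP//B3LYP-D3(BJ)/def2-SVP in the gas phase.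

What do the frontier orbitals of the two partners offer? The gap from the HOMO of partner A to the LUMO of partner B at B3LYP-D3(BJ)/def2-SVP, 6.4 eV, is larger than the gap from the HOMO of partner B to the LUMO of partner A at B3LYP-D3(BJ)/def2-SVP, 6.1 eV.

Next comes the price of bending both molecules into shape. The electronic distortion energy of partner A at B3LYP-D3(BJ)/def2-SVP in the gas phase, 11.8 kcal/mol, is larger than that of partner B, 5.1 kcal/mol. Set against that is the attraction between them once they are bent: the 11.8 kcal/mol of electronic energy to distort partner A, the 5.1 kcal/mol of electronic energy to distort partner B and the electronic interaction energy of -14.0 kcal/mol between them add up to the barrier of 2.9 kcal/mol in electronic energy above the separated molecules at B3LYP-D3(BJ)/def2-SVP in the gas phase.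

The climb that a chemist would care about comes last. For the full step, the computed result is a barrier that comes to 19.2 kcal/mol in free energy (low modes after Grimme, 1 M) above the separated molecules at ωB97M-V/def2-TZVP//B3LYP-D3(BJ)/def2-SVP in the gas phase. The blind forecast of 23.0 kcal/mol for the barrier in free energy (low modes after Grimme, 1 M) above the separated molecules at ωB97M-V/def2-TZVP//B3LYP-D3(BJ)/def2-SVP in the gas phase was 3.8 kcal/mol too high.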